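Which bonds have to be made and broken in `c1ccc(C/[N:2]=[CH:7]/[CH:9]=[CH:5]\[O:6][SiH3:4])cc1>>c1ccc(C[N:2]([SiH3:4])/[CH:7]=[CH:9]\[CH:5]=[O:6])cc1`, and what sits at the reacting atoms?

N2-Si4 has to form and O6-Si4 has to break. The step drawn here, read from left to right, is a 1,5-shift of a silyl group from oxygen to nitrogen. Start with the left-hand side, a single neutral molecule. It is a silyl enol ether joined to an imine: O6 is the ether oxygen, C5 and C9 are the two carbons of the enol double bond, and C7 and N2 are the carbon and nitrogen of the imine double bond. Across C9-C5 the drawing places O6 and C7 cis to each other, and across N2-C7 it places the benzyl carbon and C9 trans. The silyl group on O6 is Si4 with three hydrogens on it, and the benzyl group stands on N2. The right-hand side is again a single neutral molecule, an isomer of the first. Here C5-O6 rises to a double bond, and C5 is an aldehyde carbon. C9-C5 drops to a single bond. C7-C9 rises to a double bond, drawn with C5 and N2 cis across it. N2-C7 drops to a single bond, and N2 is an amine nitrogen with three single bonds.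

Everything here is at B3LYP-D3(BJ)/def2-SVP in the gas phase, the geometries and harmonic frequencies too; each reaction energy is the difference between the reactant and the product, each at its lowest located minimum: what the product side has, less what the reactant side has; the class is one in which one molecule becomes another. In electronic energy the reaction energy is -2.1 kcal/mol, with zero-point energy -1.8 kcal/mol: this step's correction comes to +0.3 kcal/mol. The correction is a change in zero-point energy, the energy that every vibration keeps even at absolute zero: no molecule is gained or lost here, so the correction reflects stiffer or softer vibrations, not more or fewer of them. Across all classes, over 14,077 computed steps in which one molecule becomes another (none larger than 26 non-hydrogen atoms), the median of the corrections is 0.0 kcal/mol and four in five fall between -0.9 kcal/mol and +1.8 kcal/mol; a step of an unknown class can go by its electronic reaction energy alone, give or take 1.8 kcal/mol. +0.7 kcal/mol is the median correction of 66 counted steps of this one class; four in five of them lie from +0.3 kcal/mol to +1.0 kcal/mol; the step told here stands at the lower end of that range. On a further step of the class the estimate of the reaction energy with zero-point energy is its electronic reaction energy plus 0.7 kcal/mol, give or take 0.4 kcal/mol (how far that range reaches from its median); it is the correction's spread that the margin measures: how accurate the reaction energy is at this level is another matter. This step by the coarser rule: -2.1 kcal/mol unchanged, against -1.8 kcal/mol from the calculation, a gap of 0.3 kcal/mol, inside that rule's margin of 1.8 kcal/mol. Worked with the class's median, -2.1 kcal/mol plus 0.7 kcal/mol comes to -1.4 kcal/mol, 0.4 kcal/mol from the computed -1.8 kcal/mol, inside the class's margin of 0.4 kcal/mol; the nearer estimate is the coarser one.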